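In `C[CH:9]=[N+:3]=[N-:5].C/[CH:1]=[N:8]/c1ccc(Cl)cc1>>C[C@@H:9]1[N:3]=[N:5][N:8](c2ccc(Cl)cc2)[C@@H:1]1C`, two bonds have to be made, C9-C1 and N5-N8, and no bond breaks outright. The step drawn here, read from left to right, is a 1,3-dipolar cycloaddition of a diazo compound to an imine. On the left stands diazoethane, `C[CH:9]=[N+:3]=[N-:5]`: C9 carries a methyl group and one hydrogen and is double-bonded to N3, which bears a formal positive charge, and N3 is bonded in turn to the terminal N5, which bears a formal negative charge. Its partner is the imine `C/[CH:1]=[N:8]/c1ccc(Cl)cc1`, in which C1 carries a methyl group and one hydrogen and is double-bonded to N8. N8 carries a phenyl ring with a chlorine atom para to the nitrogen. On the right stands a single molecule, `C[C@@H:9]1[N:3]=[N:5][N:8](c2ccc(Cl)cc2)[C@@H:1]1C`, built on a five-membered ring of C9, N3, N5, N8 and C1. C9-N3 drops to a single bond, and C1-N8 drops to a single bond. The formal charges on N3 and N5 are gone, and the product carries no formal charge. C9 and C1 are stereocentres in the product, each drawn with a defined configuration. A reaction energy is the difference between the separate, relaxed molecules of the two sides; one set of geometries, optimised at B3LYP-D3(BJ)/def2-SVP, serves both levels; the energies are electronic, in the gas phase. This step's reaction energy is -27.0 kcal/mol at M06-2X/def2-TZVP and -29.9 kcal/mol at ωB97M-V/def2-TZVP, a shift of -2.9 kcal/mol. Within the class, over 68 counted steps, the same change of level shifts the reaction energy by -3.7 kcal/mol in the median, by -4.2 kcal/mol to -2.9 kcal/mol in eight of ten; this step, one of those counted, lies at the upper end of that span. With a further step of this class in hand, take 3.7 kcal/mol off the value at M06-2X/def2-TZVP, and the result estimates that step's reaction energy at ωB97M-V/def2-TZVP, with a margin of 0.8 kcal/mol (how far that span reaches from its median); the margin is on the shift between the two levels alone, not on how accurate either level is. Worked on this step, -27.0 kcal/mol less 3.7 kcal/mol makes -30.7 kcal/mol; at ωB97M-V/def2-TZVP the calculation gives -29.9 kcal/mol, a gap of 0.8 kcal/mol, inside the margin.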